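Start with the groups, as drawn in `C[B:5](C)[CH2:6]/[CH:4]=[CH:9]/Cc1ccccc1>>C[B:5](C)[C@H:9](Cc1ccccc1)[CH:4]=[CH2:6]`. On the left, B5 carries two methyl groups, and its third bond goes to C6, a methylene carbon. C6 is joined to C4, and C4 is joined to C9 by a double bond, drawn trans. C9 carries one hydrogen and a benzyl group. So the left-hand compound is an allylborane, with boron at one end of the three-carbon chain and the benzyl group at the other.

On the right, B5 still carries the same two methyl groups and still has three bonds to carbon, but the third one now goes to C9. C9 keeps its hydrogen and its benzyl group, and the chain beside it now ends in a vinyl group, with C6 as the terminal methylene end. That gives C9 four different groups: hydrogen, boron, benzyl and vinyl. It is drawn as a stereocentre, and the left-hand compound has none.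

Count the atoms on each side and nothing is gained or lost: the two structures are isomers. No hydrogen changes its carbon: C6 has two on both sides, and C4 and C9 have one each. No second molecule is drawn, so the whole change takes place within this one. The middle carbon, C4, stays bonded to both of its neighbours. Boron leaves one end of the chain and arrives at the other, and the double bond changes place in the opposite sense. One bond to boron forms and one breaks.

How high a barrier does boron face on its way from C6 to C9?

Energies are electronic, at B3LYP-D3(BJ)/def2-SVP; the barrier is counted from the minimum at the reactant end of the path; each number in a solvent rests on single points at the gas-phase geometries and is set against the gas phase; 0.5 kcal/mol or less counts as about the same. For this shift the calculation gives a barrier of 15.2 kcal/mol in the gas phase. In the conductor-like model acetonitrile lowers the barrier by 0.8 kcal/mol and toluene lowers it by 0.4 kcal/mol: the second counts as about the same as in the gas phase. B5 keeps both of its methyl groups across the step. In SMD acetonitrile lowers the barrier by 0.8 kcal/mol and toluene lowers it by 0.1 kcal/mol: the second counts as about the same as in the gas phase. The benzyl group stays on C9 across the step. Which of the two continuum models is used, the conductor-like one or SMD, moves the barrier by no more than 0.5 kcal/mol for either solvent. Charges are IAO charges. The labelled atoms are boron B5 and the three chain carbons C6, C4 and C9: B5-C9 forms, B5-C6 breaks, C6-C4 rises to a double bond and C4-C9 drops to a single bond. The labelled atoms bear 0.29 e less charge, whatever its sign, at the transition state than at the reactant end of the path. Take 100 steps computed alike whose labelled atoms bear over 0.10 e less charge, signs aside, at the transition state: acetonitrile in the conductor-like model lowers the barrier in 31 of them, leaves it about the same in 35 and raises it in 34; this step is among the 31 with the lower barrier; in SMD acetonitrile lowers this step's barrier.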